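`C[N-:7][N+:8]#[C:9]c1ccc(F)cc1.C=[C:4]=[CH2:5]`

Two bonds have to be made: C9-C4 forms and N7-C5 forms. No bond of the drawn structures is broken outright. The first partner, `C[N-:7][N+:8]#[C:9]c1ccc(F)cc1`, carries a chain of three reacting atoms: N7, which bears a methyl group and a formal negative charge; N8, which bears a formal positive charge; and C9, which holds the fluorophenyl ring. The second partner is `C=[C:4]=[CH2:5]`, a chain of three carbon atoms with two cumulated double bonds, of which only the central C4 and one methylene end, C5, take part. In the product `C=[C:4]1[C:9](c2ccc(F)cc2)=[N:8][N:7](C)[CH2:5]1` the atoms C4, C9, N8, N7 and C5 make up a five-membered ring. The second methylene group of the three-carbon partner stays outside that ring, still doubly bonded to C4. The drawn structures also show what happens within each partner. C9-N8 drops to a double bond, and C4-C5 drops to a single bond. The formal charges on N7 and N8 are gone in the product.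

Several things are open. Does the ring close in a single passage over one saddle point? Where on the path does the transition state lie? How high is it? Which of the two new bonds has come further there?

To speak of how far a bond has come, a measure is needed: by bond order is meant the Wiberg bond order in the IAO basis. The energies need a convention as well: unless something else is named, an energy here is an electronic energy at B3LYP-D3(BJ)/def2-SVP in the gas phase, and a barrier is counted from the complex of the two partners.

On the shape of the profile, the path runs in one stage. As for the place of the saddle point, the transition state comes at 27% of the stretch of the path in which the bonds change, and judged by how far the bond changes have come, the transition state is early. The two new bonds can be compared at that geometry: at the transition state, C9-C4 and N7-C5 are about equally far along. The climb to this point comes out as an 11.2 kcal/mol barrier in electronic energy above the complex of the two partners at B3LYP-D3(BJ)/def2-SVP in the gas phase. A single-point energy on the same geometry gives a 13.2 kcal/mol barrier in electronic energy above the complex of the two partners at ωB97M-V/def2-TZVP//B3LYP-D3(BJ)/def2-SVP in the gas phase.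

Beyond the saddle point, the things to look at are the two distances between the partners and the bond orders that go with them. In the middle of the stretch, 52% into the stretch of the path in which the bonds change, the electronic energy at B3LYP-D3(BJ)/def2-SVP in the gas phase stands at 0.6 kcal/mol above the complex of the two partners; C9-C4 is 1.98 Å long (bond order 0.63), N7-C5 is 2.22 Å long (0.53).

What remains is the end of the path, where the ring atoms stand close to their places in the product. The quantities to read there are again the energy and the lengths and bond orders of the two bonds that join the partners. Near the product end, 96% into that stretch the energy stands at -54.4 kcal/mol; C9-C4 is 1.53 Å long (bond order 1.03), N7-C5 is 1.70 Å long (0.90).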